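`COC(OC)[C:8]#[C:9][CH2:2][O:5][S:3]c1ccccc1`

Look at the groups before anything else. A phenyl ring sits on S3, and S3 is bonded to O5. O5 is bonded to the methylene carbon C2, and C2 is bonded to the alkyne carbon C9. The other alkyne carbon, C8, carries a dimethoxymethyl group. Now you are ready for the step as drawn: `COC(OC)[C:8]#[C:9][CH2:2][O:5][S:3]c1ccccc1>>COC(OC)[C:8](=[C:9]=[CH2:2])[S@@:3](c1ccccc1)=[O:5]`.

The step drawn here, read from left to right, is a [2,3]-sigmatropic rearrangement of a propargylic sulfenate to an allenyl sulfoxide.

What must change? C8-S3 forms and C2-O5 breaks. C9-C2 rises to a double bond, O5-S3 rises to a double bond, and C8-C9 goes from a triple to a double bond. At the transition state the reacting atoms form a ring of five atoms.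

What should you expect from the structures alone? The forecaster reasoned that the dimethoxymethyl group would make C8 a willing acceptor of the sulfur lone pair. It reasoned that the phenyl ring would stabilize developing positive character at sulfur. The forecaster argued that the new sulfur-oxygen bond would be the main driving force. It expected the change from alkyne to allene to work against that. The product should still lie below the reactant.

So how high is the barrier? Fix your terms before you answer. The setting, unless another is named: electronic energy, ωB97M-V/def2-TZVP//B3LYP-D3(BJ)/def2-SVP, the gas phase, with a barrier measured from the reactant at its lowest located minimum.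

The climb to the saddle point comes out as a 21.7 kcal/mol barrier above the reactant at its lowest located minimum, in electronic energy at ωB97M-V/def2-TZVP//B3LYP-D3(BJ)/def2-SVP in the gas phase. The blind forecast of 18.0 kcal/mol for the barrier in electronic energy above the reactant at its lowest located minimum at ωB97M-V/def2-TZVP//B3LYP-D3(BJ)/def2-SVP in the gas phase came out 3.7 kcal/mol too low.

But is that the only number you can quote for this saddle point? Walk through the kinds of energy. Next in line comes a 20.1 kcal/mol barrier above the reactant at its lowest located minimum, in electronic energy with zero-point energy at ωB97M-V/def2-TZVP//B3LYP-D3(BJ)/def2-SVP in the gas phase. The quantity after that is the heat the molecules must take up at constant pressure to reach the saddle point. Here the calculation has a 19.8 kcal/mol barrier above the reactant at its lowest located minimum, in enthalpy at ωB97M-V/def2-TZVP//B3LYP-D3(BJ)/def2-SVP in the gas phase. Free energy brings a 19.3 kcal/mol barrier above the reactant at its lowest located minimum, in free energy (harmonic, 1 atm) at ωB97M-V/def2-TZVP//B3LYP-D3(BJ)/def2-SVP in the gas phase. The low modes get their own treatment in a 19.7 kcal/mol barrier above the reactant at its lowest located minimum, in free energy (low modes after Grimme, 1 atm) at ωB97M-V/def2-TZVP//B3LYP-D3(BJ)/def2-SVP in the gas phase.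

What about the standard state? The harmonic treatment gives a 19.3 kcal/mol barrier above the reactant at its lowest located minimum, in free energy (harmonic, 1 M) at ωB97M-V/def2-TZVP//B3LYP-D3(BJ)/def2-SVP in the gas phase. The low-mode treatment comes to a 19.7 kcal/mol barrier above the reactant at its lowest located minimum, in free energy (low modes after Grimme, 1 M) at ωB97M-V/def2-TZVP//B3LYP-D3(BJ)/def2-SVP in the gas phase.

Where does the count start? The minimum at the reactant end of the path is a starting point of its own, and counting from it brings a 21.7 kcal/mol barrier above the minimum at the reactant end of the path, in electronic energy at ωB97M-V/def2-TZVP//B3LYP-D3(BJ)/def2-SVP in the gas phase.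

Where does the step lead? The calculation finds a -3.4 kcal/mol reaction energy between the reactant and the product, each at its lowest located minimum, in electronic energy at ωB97M-V/def2-TZVP//B3LYP-D3(BJ)/def2-SVP in the gas phase. The blind forecast of -18.0 kcal/mol for the reaction energy in electronic energy between the reactant and the product, each at its lowest located minimum at ωB97M-V/def2-TZVP//B3LYP-D3(BJ)/def2-SVP in the gas phase came out 14.6 kcal/mol too low. The path shows a -2.6 kcal/mol reaction energy between the minima at the two ends of the path, in electronic energy at ωB97M-V/def2-TZVP//B3LYP-D3(BJ)/def2-SVP in the gas phase. The same path has a 5.7 kcal/mol reaction energy between the minima at the two ends of the path, in electronic energy at B3LYP-D3(BJ)/def2-SVP in the gas phase.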